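`[CH2:9]=[N+:8]=[N-:1].O=[N+]([O-])c1ccc([C:7]#[CH:3])cc1`

The bonds that must form are C9-C3 and N1-C7 in the reaction `[CH2:9]=[N+:8]=[N-:1].O=[N+]([O-])c1ccc([C:7]#[CH:3])cc1>>O=[N+]([O-])c1ccc([C:7]2=[CH:3][CH2:9][N:8]=[N:1]2)cc1`. As drawn, from left to right, this step is a 1,3-dipolar cycloaddition of a diazo compound to an alkyne. C9 is the methylene carbon of the diazo compound and N1 its terminal nitrogen, with N8 between them. C3 is the alkyne carbon that carries hydrogen, and C7 is the alkyne carbon joined to the benzene ring. That ring bears a nitro group on the carbon opposite the one attached to C7, and it is drawn alike on both sides. Once both bonds stand, a ring of five atoms has closed: C7, C3, C9, N8 and N1. C9-N8 drops to a single bond. C3-C7 is drawn triple on the left and double on the right. On the left N8 carries a formal positive charge and N1 a formal negative one; in the ring on the right both nitrogens are neutral. C9 keeps its two hydrogens and C3 its one.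

The discussion keeps to this one case and to what the calculation shows for it. Two conventions are needed for the path. Throughout, by bond order is meant the Wiberg bond order in the IAO basis, by charge the IAO charge. Energies are given in electronic energy at B3LYP-D3(BJ)/def2-SVP in the gas phase, unless something else is named, and a barrier is counted from the complex of the two partners.

The atom pairs to look at are C9 with C3 and N1 with C7: at 2% of the stretch of the path in which the bonds change the electronic energy at B3LYP-D3(BJ)/def2-SVP in the gas phase is 8.1 kcal/mol above the complex of the two partners, with C9-C3 at 2.54 Å (bond order 0.09), N1-C7 at 2.78 Å (0.04). Where does the transition state lie? The transition state lies at 26% of the stretch of the path in which the bonds change. How high does it stand? The calculation arrives at a barrier of 14.3 kcal/mol in electronic energy above the complex of the two partners at B3LYP-D3(BJ)/def2-SVP in the gas phase. Beside it the calculation places a barrier of 17.5 kcal/mol in electronic energy above the complex of the two partners at ωB97M-V/def2-TZVP//B3LYP-D3(BJ)/def2-SVP in the gas phase.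

How far along are the two forming bonds at that point? At the transition state the two forming bonds stand, on average, at 24% of their change in bond order; under 40% counts as early and over 60% as late, so it is early; the per cent of the stretch measures something else, the place on the way. And which of the two has come further? C9-C3 is further along than N1-C7 at the transition state. Do C9-C3 and N1-C7 change together or one after the other? Along the path C9-C3 changes before N1-C7. Along the path the bonds change in one stage. How far apart on the path do those changes lie? C9-C3 reaches half of its change at 34% of the stretch of the path in which the bonds change, and N1-C7 reaches half of its change at 66% of that stretch.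

The bond to look at now is N1-C7: at 75% of the stretch of the path in which the bonds change the electronic energy at B3LYP-D3(BJ)/def2-SVP in the gas phase is 20.6 kcal/mol below the complex of the two partners, with C9-C3 at 1.53 Å (bond order 0.98), N1-C7 at 1.99 Å (0.65). The point at 75% of that stretch is not the path's end: its energy stands 31.8 kcal/mol above the minimum at the product end of the path. The step comes out with a -52.4 kcal/mol reaction energy in electronic energy between the minima at the two ends of the path at B3LYP-D3(BJ)/def2-SVP in the gas phase.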